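On seeing the reaction `FC(F)(F)/[CH:6]=[CH:3]/[CH:5]=[CH2:1].O=C1OCC[C:9]1=[CH2:2]>>O=C1OCC[C@@:9]12[CH2:1][CH:5]=[CH:3][C@H:6](C(F)(F)F)[CH2:2]2`, the forecaster judged the electronic match of the two molecules to be poor. As drawn, from left to right, this step is a Diels-Alder reaction. Partner A is `[CH2:1]=[CH:5]/[CH:3]=[CH:6]/C(F)(F)F`, which bears C1, C3, C5 and C6, and partner B is `[CH2:2]=[C:9]1CCOC1=O`, which bears C2 and C9. Two bonds form, C1-C9 and C6-C2. C5-C3 rises to a double bond, while C1-C5, C3-C6 and C9-C2 each drop to a single bond. The trifluoromethyl group stands on C6, C2 is a terminal methylene carbon, and C9 belongs to a five-membered ring that holds the ester group. The new six-membered ring shares C9 with that ring, so the product is spiro-fused there.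

The forecaster reasoned that the ester group should make the exocyclic double bond of partner B electron-poor. It reasoned that the trifluoromethyl group should make partner A electron-poor as well. A wider frontier-orbital gap was expected than for a simple hydrocarbon diene, and that should put the barrier above the one of an unsubstituted pairing. The substituents at C6 and C9 should also hamper both forming bonds, which would add to the barrier. The forecaster thought that the terminal methylene carbon C2 should be the more reactive and less encumbered end. C6-C2 should then be the more advanced of the two forming bonds, and C1-C9 should stay longer at the substituted carbon C9. The forecaster argued that a deactivated diene and a strongly exothermic ring closure should hold the new bonds at moderately long separations. It concluded that the transition state would be central.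

The calculation locates a saddle point with a single imaginary frequency of 432i cm-1, and the path has a single stage. Unless the sentence names something else, read every energy as enthalpy at ωB97M-V/def2-TZVP on geometries from B3LYP-D3(BJ)/def2-SVP in the gas phase and every barrier as measured from the separated molecules. Both partners pay for reaching this geometry: the electronic distortion energy of partner B at B3LYP-D3(BJ)/def2-SVP in the gas phase, 9.9 kcal/mol, is smaller than that of partner A, 19.4 kcal/mol. That cost meets the attraction between the partners: the 19.4 kcal/mol of electronic energy to distort partner A, the 9.9 kcal/mol of electronic energy to distort partner B and the electronic interaction energy of -18.9 kcal/mol between them add up to the barrier of 10.4 kcal/mol in electronic energy above the separated molecules at B3LYP-D3(BJ)/def2-SVP in the gas phase. For the medium, going from the gas phase to the SMD (solvation model based on density) continuum model of toluene at B3LYP-D3(BJ)/def2-SVP, in electronic energy, moves the barrier, counted from the separated molecules, by 0.6 kcal/mol: the two values count as about the same. Now the height of the climb in enthalpy. The barrier in enthalpy above the separated molecules in the gas phase, always with the saddle point and the minima on both sides as optimised at B3LYP-D3(BJ)/def2-SVP, comes to 11.3 kcal/mol at B3LYP-D3(BJ)/def2-SVP, 17.4 kcal/mol at M06-2X/def2-TZVP, 9.6 kcal/mol at PBE0-D3(BJ)/def2-SVP, 15.3 kcal/mol at ωB97X-D/def2-SVP and 18.3 kcal/mol at ωB97M-V/def2-TZVP. The blind forecast of 24.0 kcal/mol for the barrier in enthalpy above the separated molecules at ωB97M-V/def2-TZVP//B3LYP-D3(BJ)/def2-SVP in the gas phase turned out 5.7 kcal/mol too high.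

The geometry comes next, and the optimised saddle point has a C1-C9 distance of 2.45 Å at the transition state. The forecast of 2.38 Å for C1-C9 turned out 0.07 Å too short, which counts as a hit. The same structure has a C6-C2 distance of 2.14 Å. The forecast of 2.18 Å for C6-C2 turned out 0.04 Å too long, which counts as a hit. The path ends with a C1-C9 distance of 1.55 Å at the product end of the path and a C6-C2 distance of 1.54 Å.

The charges are IAO charges and the bond orders are of Wiberg's kind, in the IAO basis, at B3LYP-D3(BJ)/def2-SVP. How far have the two forming bonds come at the saddle point? The computed structure carries a C1-C9 bond order of 0.27 at the transition state and a C6-C2 bond order of 0.41. Partner A shows a C5-C3 bond order of 1.37, a C1-C5 bond order of 1.56 and a C3-C6 bond order of 1.44. Partner B shows a C9-C2 bond order of 1.46. C1-C9 has made 28% of its change in bond order, and C6-C2 has made 42% of its change in bond order. The two forming bonds have made 35% of their change in bond order on average. The blind forecast that the transition state would be central does not hold: the saddle point is early.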